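Two groups sit on neighbouring ring carbons in `c1ccc(-c2cccc[c:6]2[N+:8]#[C-:4])cc1>>c1ccc(-c2cccc[c:6]2[C:4]#[N:8])cc1`: an isocyano group on C6 and, on the adjacent carbon, a phenyl group. As drawn, from left to right, this step is a rearrangement of an isocyanide to a nitrile.

The reactant is a biphenyl: two six-membered rings joined by a single carbon-carbon bond. One of these rings carries the isocyano group at C6, directly beside the ring carbon that bears the other ring. C6 has no hydrogen, and its three neighbours are two ring carbons and N8. N8 stands between C6 and C4, joined to C6 by a single bond and to C4 by a triple bond. N8 carries a formal positive charge and C4 a formal negative charge, and the molecule as a whole is neutral. C4 has N8 as its one neighbour and bears no hydrogen. The phenyl group is attached at a carbon that has no label, and none of its bonds changes between the two structures. Reactant and product hold the same atoms. Two bonds change in the same step: C6-N8 breaks, and C6-C4 forms. The atom that arrives on the ring is thus the carbon C4, which was the outer end of the group. The product `[N:8]#[C:4][c:6]1ccccc1-c1ccccc1` carries a cyano group on C6: C6 now bears C4, C4 holds the triple bond to N8, and N8 ends the chain, with both atoms free of formal charge.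

Barriers from the reactant at its lowest located minimum, in electronic energy, in the gas phase, on geometries optimised at B3LYP-D3(BJ)/def2-SVP. 41.8 kcal/mol at B3LYP/def2-SVP, 42.2 kcal/mol at B3LYP-D3(BJ)/def2-SVP: this step's barrier moves by +0.4 kcal/mol between the two. Among the 192 steps of its class computed alike the median move is +0.2 kcal/mol; between -0.1 kcal/mol and +0.4 kcal/mol lie eight of ten: this step lies at the upper edge of that span. A small median move, +0.2 kcal/mol: on a next step of this class computed alike allow for 0.3 kcal/mol around the barrier at B3LYP/def2-SVP with the median added: so near the sum came to the barrier at B3LYP-D3(BJ)/def2-SVP in eight of ten or more of these steps. For this step too the sum came within the allowance: 42.0 kcal/mol, 0.2 kcal/mol from its barrier at B3LYP-D3(BJ)/def2-SVP.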